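`C[C@H]1CN[C@H:7]1[C:2]#[N:3]`

Name the bonds that have to be made and broken, C7-N3 and C7-C2, and then look at the step as drawn: `C[C@H]1CN[C@H:7]1[C:2]#[N:3]>>C[C@H]1CN[C@H:7]1[N+:3]#[C-:2]`. The steps of one class all share one pattern of changing bonds between the same elements; in this step a carbon-nitrogen bond forms and a carbon-carbon bond breaks; the members are steps that start from one molecule, taken from two public data sets and computed anew. Of a structure only the changing bonds, and which of them have an atom in common, decide on membership; 10 non-hydrogen atoms is the largest member's size. What is the reactant? You have an azetidine, a four-membered ring of one nitrogen and three carbons, and that ring nitrogen carries a hydrogen. C7 is one of the ring carbons. What does C7 bear? It is bonded to the ring nitrogen, to a ring carbon that carries a methyl group, to one hydrogen, and to C2 of the cyano group. Inside the cyano group, a triple bond joins C2 to N3, and N3 has no other neighbour. Which atom of the group is attached to the ring? In the reactant, you find carbon there, and neither C2 nor N3 has a formal charge as drawn. Which bond is which? C7-N3 forms and C7-C2 breaks. What is new in the product? It is an isocyanide: C7 now bears N3 in place of C2, N3 carries a formal positive charge, and C2, bonded to N3 alone, carries a formal negative charge. Geometries from B3LYP-D3(BJ)/def2-SVP; on them electronic energies in the gas phase, barriers from the minimum at the reactant end of the path. The barrier of this step: 52.0 kcal/mol at B3LYP-D3(BJ)/def2-SVP; 50.3 kcal/mol at ωB97M-V/def2-TZVP; the move, -1.7 kcal/mol. In its class, 297 steps computed alike, the same change comes to -1.9 kcal/mol in the median and to between -5.2 kcal/mol and +5.7 kcal/mol in eight of ten: this step lies inside that span. A median move of -1.9 kcal/mol is less than the scatter around it: the allowance counts for more than the median; take the barrier at B3LYP-D3(BJ)/def2-SVP of a next step computed alike and add the median of its class; the barrier at ωB97M-V/def2-TZVP should lie within 7.6 kcal/mol of that: in the class itself that held for eight of ten or more of the steps. For this step the sum of 52.0 kcal/mol and the median is 50.1 kcal/mol; the barrier at ωB97M-V/def2-TZVP is 50.3 kcal/mol, 0.2 kcal/mol away, within the allowance; without the median the distance is 1.7 kcal/mol. This step is one of the 297 steps counted.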